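What happens in this step, bond by bond, and how high is its barrier?

Start with the groups at the reacting atoms in the reaction as drawn: `COc1ccccc1[C:7](=O)[O:9]/[CH:5]=[N:4]/C>>COc1ccccc1[C:7](=O)[N:4](C)[CH:5]=[O:9]`. The step drawn here, read from left to right, is a Mumm rearrangement.

Four atoms carry the change. C7 is a carbonyl carbon: it holds a doubly bonded oxygen and is attached to a benzene ring, and the ring position next to that attachment carries a methoxy group. The remaining bond of C7 runs to O9, an oxygen with two single bonds that links C7 to C5. C5 carries one hydrogen and has a double bond to N4. N4 carries a methyl group, and in the reactant `C/[N:4]=[CH:5]/[O:9][C:7](=O)c1ccccc1OC` it has no bond to C7. Both structures are neutral, with no formal charge on any atom, and both contain the same atoms, so one molecule rearranges here and nothing enters or leaves.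

Now take the changes one at a time. The acyl unit, which is C7 with its carbonyl oxygen and its ring, passes from O9 to N4: N4-C7 forms and O9-C7 breaks. In the same step, C5-O9 rises to a double bond and C5-N4 drops to a single bond. The methyl group, the hydrogen on C5, the methoxy group and the benzene ring keep their attachments throughout.

What is new in the product `COc1ccccc1[C:7](=O)[N:4](C)[CH:5]=[O:9]` is a nitrogen bonded to three carbons: N4 now bears the methyl group, C7 and C5, and C5 is a formyl carbon with O9 as its carbonyl oxygen.

Gas phase, electronic energies, barriers from the reactant at its lowest located minimum; the geometries come from B3LYP-D3(BJ)/def2-SVP. 26.9 kcal/mol at B3LYP/def2-SVP, 24.1 kcal/mol at B3LYP-D3(BJ)/def2-SVP: this step's barrier moves by -2.8 kcal/mol between the two. That move has a median of -1.0 kcal/mol in its class (110 steps computed alike) and runs from -2.0 kcal/mol to +0.3 kcal/mol in eight of ten: this step lies under the lower end of that span. A next step of this class computed alike: its barrier at B3LYP/def2-SVP plus the class's median, give or take 1.3 kcal/mol, is what to expect at B3LYP-D3(BJ)/def2-SVP: it held in eight of ten or more of these steps. For this step the sum is 25.9 kcal/mol and the barrier at B3LYP-D3(BJ)/def2-SVP 24.1 kcal/mol: 1.8 kcal/mol apart, outside the allowance; taken as it is, the barrier at B3LYP/def2-SVP misses that at B3LYP-D3(BJ)/def2-SVP by 2.8 kcal/mol; this step is itself among the 110 steps counted.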